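The diene `CS(=O)(=O)[C:4]([CH:3]=[CH2:5])=[CH2:8]` bears a methylsulfonyl group on C4, one of its two inner carbons. C4 also holds the methylene end C8, and the other inner carbon, C3, holds the methylene end C5. The aldehyde `CCOC[CH:2]=[O:9]` has its carbonyl group at C2 and O9, and C2 carries an ethoxymethyl group. C8 is thus bonded directly to the sulfonyl-bearing C4, and C5 is joined to C4 through C3.

The two ends of the diene can meet the carbonyl group in two ways. In the para connectivity, drawn as `CS(=O)(=O)[C:4]([CH:3]=[CH2:5])=[CH2:8].CCOC[CH:2]=[O:9]>>CCOC[C@@H:2]1[CH2:5][CH:3]=[C:4](S(C)(=O)=O)[CH2:8][O:9]1`, C5-C2 and C8-O9 form. In the meta connectivity, drawn as `CS(=O)(=O)[C:4]([CH:3]=[CH2:5])=[CH2:8].CCOC[CH:2]=[O:9]>>CCOC[C@@H:2]1[CH2:8][C:4](S(C)(=O)=O)=[CH:3][CH2:5][O:9]1`, C8-C2 and C5-O9 form. Either way two bonds form and a six-membered ring containing one oxygen closes. In the para product `CCOC[C@@H:2]1[CH2:5][CH:3]=[C:4](S(C)(=O)=O)[CH2:8][O:9]1`, C8 links C4 to O9; in the meta product `CCOC[C@@H:2]1[CH2:8][C:4](S(C)(=O)=O)=[CH:3][CH2:5][O:9]1`, C8 links C4 to C2. In both connectivities C3-C4 rises to a double bond, while C4-C8, C3-C5 and C2-O9 each drop to a single bond. Each connectivity comes in an endo and an exo form, and the four paths are named endo para, endo meta, exo para and exo meta. In all four the reacting atoms form a ring of six atoms at the transition state.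

From these structures the forecaster reasoned that the sulfonyl group would draw electrons most directly from C8. That should leave C8 the poorest end of the diene and C5 the richer end. The forecaster assumed that O9 would act as the nucleophilic atom and that C2 would act as the electrophilic one. O9 should then prefer C8 and C2 should prefer C5, the para connectivity. The meta connectivity would place electrophilic C2 next to the activated end C8 and would bring the sulfonyl group close to the substituent on C2. The forecaster expected that both meta paths would lie clearly above both para paths. The forecaster thought that the ethoxymethyl chain would gain little from an endo placement, and that exo should lie slightly lower in each connectivity. The forecaster judged that this gap would be small beside the one between para and meta. The expected sequence would then run exo para, endo para, exo meta, endo meta, from lowest barrier to highest.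

Unless something else is named, barriers are counted from the separated molecules and given in electronic energy, in the gas phase, at ωB97M-V/def2-TZVP//B3LYP-D3(BJ)/def2-SVP. The blind forecast that the barriers would rise in the order the exo para path, the endo para path, the exo meta path and the endo meta path does not hold: in rising order of the barrier in electronic energy above the separated molecules at ωB97M-V/def2-TZVP//B3LYP-D3(BJ)/def2-SVP in the gas phase: the endo para path, 18.7 kcal/mol; the endo meta path, 20.1 kcal/mol; the exo para path, 21.2 kcal/mol; the exo meta path, 25.0 kcal/mol.

The four transition states come next. By bond order is meant the Wiberg bond order in the IAO basis, at B3LYP-D3(BJ)/def2-SVP. The transition state is central in all four paths. The optimised saddle point of the endo para path has 2.11 Å for C5-C2 and 1.93 Å for C8-O9 at the transition state of the endo para path. Here, C5-C2 has made 41% of its change in bond order, and C8-O9 has made 43% of its change in bond order. At the transition state of the endo para path, C8-O9 and C5-C2 are about equally far along. The endo meta structure shows 2.07 Å for C8-C2 and 1.96 Å for C5-O9 at the transition state of the endo meta path. On this path, C8-C2 has made 45% of its change in bond order, and C5-O9 has made 41% of its change in bond order. The exo para structure has 2.10 Å for C5-C2 and 1.98 Å for C8-O9 at the transition state of the exo para path. At this point, C5-C2 has made 44% of its change in bond order, and C8-O9 has made 39% of its change in bond order. The exo meta structure comes to 2.06 Å for C8-C2 and 2.03 Å for C5-O9 at the transition state of the exo meta path. There, C8-C2 has made 44% of its change in bond order, and C5-O9 has made 37% of its change in bond order.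

Between the two connectivities on the endo side, the endo para path is favoured over the endo meta path, of the paths computed. The barrier in electronic energy above the separated molecules at ωB97M-V/def2-TZVP//B3LYP-D3(BJ)/def2-SVP in the gas phase of the endo para path lies 1.4 kcal/mol below that of the endo meta path. Against the exo para path, the barrier in electronic energy above the separated molecules at ωB97M-V/def2-TZVP//B3LYP-D3(BJ)/def2-SVP in the gas phase of the endo para path lies 2.5 kcal/mol below that of the exo para path. Against the exo meta path, the barrier in electronic energy above the separated molecules at ωB97M-V/def2-TZVP//B3LYP-D3(BJ)/def2-SVP in the gas phase of the endo para path lies 6.3 kcal/mol below that of the exo meta path. The series spans a range of 6.3 kcal/mol between the lowest and the highest value of the barrier in electronic energy above the separated molecules at ωB97M-V/def2-TZVP//B3LYP-D3(BJ)/def2-SVP in the gas phase in the series. For the products, in rising order of the reaction energy in electronic energy between the separate, relaxed molecules of the two sides at ωB97M-V/def2-TZVP//B3LYP-D3(BJ)/def2-SVP in the gas phase: the endo para path, -31.8 kcal/mol, and the exo para path, -31.8 kcal/mol, and the endo meta path, -31.7 kcal/mol, and the exo meta path, -31.7 kcal/mol, about the same.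

A second set of barriers accompanies these saddle points. The endo para path has a barrier of 11.1 kcal/mol in electronic energy above the separated molecules at B3LYP-D3(BJ)/def2-SVP in the gas phase on the endo para path. The endo meta path shows a barrier of 11.2 kcal/mol in electronic energy above the separated molecules at B3LYP-D3(BJ)/def2-SVP in the gas phase on the endo meta path. The exo para path comes to a barrier of 14.4 kcal/mol in electronic energy above the separated molecules at B3LYP-D3(BJ)/def2-SVP in the gas phase on the exo para path. The exo meta path has a barrier of 17.1 kcal/mol in electronic energy above the separated molecules at B3LYP-D3(BJ)/def2-SVP in the gas phase on the exo meta path.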